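What separates the two computed barriers of this step, where does the step stand among its like, and what allowance serves for a next step of the same class? In the step `[H]/N=[C:6](/N)[N:5](N)/[C:3](N)=[N:7]/[H]>>[H]/N=[C:6](/N)[NH:7]/[C:3](N)=[N:5]/N`, N5 bears an amino group and links C3 and C6, and each of these two carbons carries an amino group of its own. What changes in this step is this: a carbon-nitrogen bond forms, a carbon-nitrogen bond breaks, a carbon-nitrogen single bond becomes a double bond and a carbon-nitrogen double bond becomes a single bond; the class of this step holds steps that start from one molecule, taken from two public data sets and computed anew, that share one pattern of such changes with it. In the steps of one class the same bonds change and the same ones share an atom; the members have at most 9 non-hydrogen atoms. The reactant is one open-chain molecule in which C6 also bears an imino group and C3 is doubly bonded to N7, which carries one hydrogen. C6 is the atom that changes partners: the new bond C6-N7 forms and the bond N5-C6 breaks. N5-C3 rises to a double bond, and C3-N7 drops to a single bond. At the saddle point the reacting atoms C6, N5, C3 and N7 form a ring of four atoms. In the product, N7 bears its hydrogen and links C3 and C6 by single bonds, while N5 bears its amino group and is bonded to C3 by the new double bond. Electronic energies in the gas phase, barriers from the minimum at the reactant end of the path; both levels on geometries from B3LYP-D3(BJ)/def2-SVP. This step's barrier is 53.4 kcal/mol at M06-2X/def2-TZVP and 51.8 kcal/mol at ωB97M-V/def2-TZVP: it moves by -1.6 kcal/mol. The class's own record, 83 steps computed alike: a median move of -1.7 kcal/mol, eight of ten from -2.7 kcal/mol to -1.2 kcal/mol: this step lies inside that span. With the median of the class added, the barrier at M06-2X/def2-TZVP met the one at ωB97M-V/def2-TZVP within 1.0 kcal/mol in eight of ten or more of the counted steps; the same sum and allowance serve for a next step computed alike. If nothing is added, this step's barrier at M06-2X/def2-TZVP is 1.6 kcal/mol off the one at ωB97M-V/def2-TZVP; adding the median gives 51.7 kcal/mol and leaves 0.1 kcal/mol: within the allowance. This step belongs to the 83 steps counted.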